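Look at what sits on and next to the reacting carbons in this drawing: `Brc1ccc([C:6]2=[CH:8][CH2:10][CH:9]=[CH:1][CH2:11]2)cc1>>Brc1ccc(-[c:6]2[cH:8][cH:10][cH:9][cH:1][cH:11]2)cc1.[H][H]`.

The step drawn here, read from left to right, is a loss of dihydrogen from a cyclohexa-1,4-diene to an arene.

The starting material is a six-membered carbocycle with two ring double bonds, C8-C6 and C1-C9, and a para-bromophenyl group on C6. The reacting carbons are C10 and C11, the two methylene carbons of the ring, with two ring atoms between them on either side. C10 has a vinylic neighbour on each side, C8 and C9, and each of those carries one hydrogen. C11 is joined to C1, which also carries one hydrogen, and to C6, the carbon with the aryl group. C6 is one bond from C11 and two bonds from C10. H10 is on C10 and H11 is on C11, and each of these carbons holds a second hydrogen as well. The product side has two molecules. One is a biaryl: the six ring carbons now form a benzene ring, joined through C6 to the para-bromophenyl ring, with one hydrogen on every ring carbon but C6. The other is dihydrogen. The new bond is H10-H11, and the bonds that are gone are H10-C10 and C11-H11.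

The comparison is of electronic energies in the gas phase; each reaction energy is taken between the separate, relaxed molecules of the two sides; the two levels differ in how the energy is computed, not in the structures: the geometries are those of B3LYP-D3(BJ)/def2-SVP.

The reaction energy of this step is -1.7 kcal/mol at B3LYP-D3(BJ)/def2-SVP, -3.8 kcal/mol at B3LYP-D3(BJ)/def2-TZVP: the reaction energy shifts by -2.1 kcal/mol.

Within the class, over 117 counted steps, the median shift is -1.9 kcal/mol and eight of ten fall between -2.1 kcal/mol and -1.6 kcal/mol; this step, one of those counted, lies at the lower end of that span.

With a further step of this class in hand, the estimate of the reaction energy at B3LYP-D3(BJ)/def2-TZVP is the value at B3LYP-D3(BJ)/def2-SVP less 1.9 kcal/mol, give or take 0.3 kcal/mol, as far as that span reaches from the median; that margin is on the change of level alone.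

Worked on this step, -1.7 kcal/mol less 1.9 kcal/mol makes -3.6 kcal/mol; at B3LYP-D3(BJ)/def2-TZVP the calculation gives -3.8 kcal/mol; the difference, 0.2 kcal/mol, is inside the margin.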